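Student: My notes give several numbers for the barrier of one and the same saddle point, so which of them is the barrier?

Tutor: Let us take one step and look at it closely, starting with the drawing: `CC(=O)OCC1(C)C[C:3](=[O+:2][O-:8])C1>>CC(=O)OCC1(C)C[C:3]2(C1)[O:2][O:8]2`. C3 is bonded to two methylene groups and carries O2 through a drawn double bond. O2 bears a formal positive charge, and the terminal O8 bears a formal negative charge. The carbon skeleton contains a four-membered ring. The ring atom opposite the oxygen-bearing carbon carries a methyl group and a methylene group that leads to an ester group. C3-O8 forms. C3-O2 drops to a single bond. The product has a three-membered ring containing two oxygen atoms.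

The step drawn here, read from left to right, is a closure of a carbonyl oxide to a dioxirane.

How high is the climb to the saddle point? In which kind of energy is it given, and from which starting point is it counted? For the calculation here, unless the sentence names something else, read every energy as electronic energy at ωB97M-V/def2-TZVP on geometries from B3LYP-D3(BJ)/def2-SVP in the gas phase and every barrier as measured from the reactant at its lowest located minimum.

Start with the bare electronic energy, where the closure has a 19.0 kcal/mol barrier at ωB97M-V/def2-TZVP//B3LYP-D3(BJ)/def2-SVP in the gas phase, in electronic energy, above the reactant at its lowest located minimum. The first correction is the zero-point energy, and the step then shows a 17.7 kcal/mol barrier at ωB97M-V/def2-TZVP//B3LYP-D3(BJ)/def2-SVP in the gas phase, in electronic energy with zero-point energy, above the reactant at its lowest located minimum. Thermal terms come next, giving a 17.5 kcal/mol barrier at ωB97M-V/def2-TZVP//B3LYP-D3(BJ)/def2-SVP in the gas phase, in enthalpy, above the reactant at its lowest located minimum.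

The free energy of activation is the difference in free energy between the saddle point and the starting minimum, at a stated temperature and standard state. With harmonic modes, the step has a 17.8 kcal/mol barrier at ωB97M-V/def2-TZVP//B3LYP-D3(BJ)/def2-SVP in the gas phase, in free energy (harmonic, 1 atm), above the reactant at its lowest located minimum. A separate treatment of the low modes gives a 17.8 kcal/mol barrier at ωB97M-V/def2-TZVP//B3LYP-D3(BJ)/def2-SVP in the gas phase, in free energy (low modes after Grimme, 1 atm), above the reactant at its lowest located minimum. The last choice is the standard state, which gives a 17.8 kcal/mol barrier at ωB97M-V/def2-TZVP//B3LYP-D3(BJ)/def2-SVP in the gas phase, in free energy (harmonic, 1 M), above the reactant at its lowest located minimum and a 17.8 kcal/mol barrier at ωB97M-V/def2-TZVP//B3LYP-D3(BJ)/def2-SVP in the gas phase, in free energy (low modes after Grimme, 1 M), above the reactant at its lowest located minimum.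

Now the starting point of the count. This step has one reacting molecule, so there are no separated partners to consider. The path itself begins at a minimum of its own, and the count from there gives a 17.9 kcal/mol barrier at ωB97M-V/def2-TZVP//B3LYP-D3(BJ)/def2-SVP in the gas phase, in electronic energy, above the minimum at the reactant end of the path.

Where does the step lead? The closure has a -25.1 kcal/mol reaction energy at ωB97M-V/def2-TZVP//B3LYP-D3(BJ)/def2-SVP in the gas phase, in electronic energy, between the minima at the two ends of the path. The same closure has a -20.2 kcal/mol reaction energy at B3LYP-D3(BJ)/def2-SVP in the gas phase, in electronic energy, between the minima at the two ends of the path.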